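Right, structures before anything else. Here is what I have: `Brc1ccc([C:7]#[N+:1][CH2-:6])cc1.C[N:4]=[CH2:5]>>C[N:4]1[CH2:6][N:1]=[C:7](c2ccc(Br)cc2)[CH2:5]1`

I go through it atom by atom. C7 carries the benzene ring, and the bromine stands opposite C7 on that ring. Next to C7 sits N1, which holds the formal plus charge and is triple-bonded to C7. Next to N1 sits C6, a methylene end with the formal minus charge. That is one reactant, a chain of three atoms with C7 and C6 as its outer atoms. In the other reactant, N4 carries a methyl group and a double bond to C5. C5 is a methylene end as well, with two hydrogens.

Now the product side. The product holds a ring of five atoms. N4 has three single bonds there: to the methyl group, to C5 and to C6. C7 keeps the benzene ring and N1, and it now has C5 as a neighbour. Neither N1 nor C6 carries a formal charge any more. I commit to the bookkeeping. C7-C5 forms. C6-N4 forms. C5-N4 drops to a single bond, and N1-C7 drops to a double bond.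

The step drawn here, read from left to right, is a 1,3-dipolar cycloaddition of a nitrile ylide to an imine.

I fix the conventions before I touch a number. For everything ahead, unless the sentence names something else, read every energy as electronic energy at B3LYP-D3(BJ)/def2-SVP in the gas phase and every barrier as measured from the complex of the two partners. For the bonds, bond orders are Wiberg bond orders in the IAO basis.

I take the two pairs of atoms that have to meet, C7 with C5 and C6 with N4. In the calculation, 1% into the stretch of the path in which the bonds change, the electronic energy at B3LYP-D3(BJ)/def2-SVP in the gas phase stands at 5.0 kcal/mol above the complex of the two partners; C7-C5 is 2.74 Å long (bond order 0.07), C6-N4 is 2.97 Å long (0.04).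

How high is the barrier? The calculation gives a 9.3 kcal/mol barrier at B3LYP-D3(BJ)/def2-SVP in the gas phase, in electronic energy, above the complex of the two partners, and beside it stands a 10.3 kcal/mol barrier at ωB97M-V/def2-TZVP//B3LYP-D3(BJ)/def2-SVP in the gas phase, in electronic energy, above the complex of the two partners.

Where does the transition state lie on the stretch? 44% of the stretch of the path in which the bonds change lies before the transition state.

Back to C7 with C5, and to C6 with N4. 44% into the stretch of the path in which the bonds change, the electronic energy at B3LYP-D3(BJ)/def2-SVP in the gas phase stands at 9.3 kcal/mol above the complex of the two partners; C7-C5 is 2.33 Å long (bond order 0.28), C6-N4 is 2.37 Å long (0.23). The point at 44% of that stretch is not the path's end: its energy stands 67.4 kcal/mol above the minimum at the product end of the path. Over the whole step, the calculation has a reaction energy of -58.1 kcal/mol at B3LYP-D3(BJ)/def2-SVP in the gas phase, in electronic energy, between the minima at the two ends of the path.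

How far have the two forming bonds come at the transition state? Early or late is judged here by the bond orders: on average the two forming bonds have come 25% of their way at the transition state (early under 40%, late over 60%), which makes it early; the place on the way, in per cent of the stretch, is a second measure.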